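`C[C:7]1=[C:1](C)N[C:8](=O)[C:3]1=O`

The step asks for one new bond, C8-C1, which forms, and for the loss of one old bond, C8-C3, which breaks. In the reactant `C[C:7]1=[C:1](C)N[C:8](=O)[C:3]1=O` the carbonyl carbon C8 is joined to the ring nitrogen on one side and to the second carbonyl carbon C3 on the other. C3 is joined to C7, and C7 is doubly bonded to C1, which also carries the nitrogen and a methyl group. The drawn ring has five members. In the product `C[C:7](=[C:3]=O)[C@@:1]1(C)N[C:8]1=O` C8 has left C3 and is attached to C1, so that C8, C1 and the nitrogen make up a ring of three members. C3 keeps its oxygen and remains attached only to C7. Along with this, C3-C7 rises to a double bond and C1-C7 drops to a single bond. C1 thereby becomes a carbon with four different substituents, and the fragment of C7, C3 and oxygen hangs outside the small ring as a chain of cumulated double bonds.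

At the saddle point the reacting atoms C8, C1, C7 and C3 form a ring of four atoms. The saddle point and the minima on either side of it were optimised at B3LYP-D3(BJ)/def2-SVP; every other level discussed below enters as a single point on those geometries.

Two questions are open for this case. How high is the barrier of such a migration of C8? And by how much does the answer differ between the levels applied to this one saddle point? For the conventions, the level is B3LYP-D3(BJ)/def2-SVP in the gas phase and the energies are given in electronic energy, unless something else is named; a barrier is counted from the minimum at the reactant end of the path.

The shifts are taken up ahead of the absolute values, beginning with the dispersion term: at B3LYP-D3(BJ)/def2-SVP, in electronic energy, the D3(BJ) dispersion term moves the barrier, counted from the minimum at the reactant end of the path, by 0.4 kcal/mol, which counts as about the same. Next, going from B3LYP-D3(BJ)/def2-SVP to M06-2X/def2-TZVP//B3LYP-D3(BJ)/def2-SVP, in electronic energy in the gas phase, raises the barrier, counted from the minimum at the reactant end of the path, by 2.0 kcal/mol. For the remaining level, going from B3LYP-D3(BJ)/def2-SVP to ωB97M-V/def2-TZVP//B3LYP-D3(BJ)/def2-SVP, in electronic energy in the gas phase, raises the barrier, counted from the minimum at the reactant end of the path, by 2.5 kcal/mol.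

The barriers themselves can then be set side by side: on the geometries optimised at B3LYP-D3(BJ)/def2-SVP, the saddle point's and those of the minima on both sides, the barrier in electronic energy above the minimum at the reactant end of the path in the gas phase comes to 85.8 kcal/mol at B3LYP-D3(BJ)/def2-SVP, 85.4 kcal/mol at B3LYP/def2-SVP, 87.8 kcal/mol at M06-2X/def2-TZVP and 88.3 kcal/mol at ωB97M-V/def2-TZVP.

The reaction energies are a separate matter. The calculation yields a 52.9 kcal/mol reaction energy in electronic energy between the minima at the two ends of the path at B3LYP-D3(BJ)/def2-SVP in the gas phase. Leaving out the dispersion term gives a 52.7 kcal/mol reaction energy in electronic energy between the minima at the two ends of the path at B3LYP/def2-SVP//B3LYP-D3(BJ)/def2-SVP in the gas phase. The next single point returns a 47.6 kcal/mol reaction energy in electronic energy between the minima at the two ends of the path at M06-2X/def2-TZVP//B3LYP-D3(BJ)/def2-SVP in the gas phase. The series closes with a 49.5 kcal/mol reaction energy in electronic energy between the minima at the two ends of the path at ωB97M-V/def2-TZVP//B3LYP-D3(BJ)/def2-SVP in the gas phase.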